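In `O=C1CC[CH:6]=[C:7]1Br` the alkene carbon C7 carries the bromine and stands next to the ketone carbonyl carbon of a five-membered ring, while C6 carries one hydrogen and is joined to a ring methylene. In the partner, `N#Cc1ccc([C:4](=[O:5])[O:1][OH:2])cc1`, the oxygen O1 links the carbon C4 to O2, and O2 carries H2; C4 also bears the carbonyl oxygen O5, and the aromatic ring that holds C4 has a cyano group para to it. The step as drawn is `O=C1CC[CH:6]=[C:7]1Br.N#Cc1ccc([C:4](=[O:5])[O:1][OH:2])cc1>>O=C1CC[C@@H:6]2[C@@:7]1(Br)[O:2]2.N#Cc1ccc([C:4]([OH:5])=[O:1])cc1`.

Reading the two sides against each other, C6-O2 and C7-O2 form, and a ring of three atoms closes on C6 and C7. O2-O1 and O2-H2 break, and H2-O5 forms. C6-C7 drops to a single bond, O1-C4 rises to a double bond, and C4-O5 drops to a single bond. The bromine stays on C7, and the ketone group and the cyano group are drawn alike on both sides. As drawn, from left to right, this step is an epoxidation of an alkene by a peracid (the Prilezhaev reaction).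

The saddle point and the minima on both sides were optimised at B3LYP-D3(BJ)/def2-SVP, and every other level named here is a single point on those structures. How high is the barrier at each of these levels, and how far does its number differ from that of the geometry's own level? What does each level give for the step as a whole? Throughout, energies are given in electronic energy at B3LYP-D3(BJ)/def2-SVP in the gas phase, unless something else is named, and a barrier is counted from the separated molecules.

Levels with the functional of the geometry's own level come first: going from B3LYP-D3(BJ)/def2-SVP to B3LYP/6-31G(d)//B3LYP-D3(BJ)/def2-SVP, in electronic energy in the gas phase, raises the barrier, counted from the separated molecules, by 4.0 kcal/mol (this shift includes the effect of dropping the dispersion correction), and going from B3LYP-D3(BJ)/def2-SVP to B3LYP-D3(BJ)/def2-TZVP//B3LYP-D3(BJ)/def2-SVP, in electronic energy in the gas phase, raises the barrier, counted from the separated molecules, by 2.8 kcal/mol. Next stand the two levels with a second functional, taken basis set by basis set: going from B3LYP-D3(BJ)/def2-SVP to M06-2X/6-31G(d)//B3LYP-D3(BJ)/def2-SVP, in electronic energy in the gas phase, raises the barrier, counted from the separated molecules, by 14.0 kcal/mol, and going from B3LYP-D3(BJ)/def2-SVP to M06-2X/def2-TZVP//B3LYP-D3(BJ)/def2-SVP, in electronic energy in the gas phase, raises the barrier, counted from the separated molecules, by 16.7 kcal/mol. A third functional appears in the remaining single point: going from B3LYP-D3(BJ)/def2-SVP to ωB97M-V/def2-TZVP//B3LYP-D3(BJ)/def2-SVP, in electronic energy in the gas phase, raises the barrier, counted from the separated molecules, by 12.9 kcal/mol.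

For the barriers themselves, keeping the structures of the saddle point and of the minima on both sides as B3LYP-D3(BJ)/def2-SVP gave them, the barrier in electronic energy above the separated molecules in the gas phase is 12.6 kcal/mol at B3LYP-D3(BJ)/def2-SVP, 16.6 kcal/mol at B3LYP/6-31G(d), 15.4 kcal/mol at B3LYP-D3(BJ)/def2-TZVP, 26.6 kcal/mol at M06-2X/6-31G(d), 29.3 kcal/mol at M06-2X/def2-TZVP and 25.5 kcal/mol at ωB97M-V/def2-TZVP.

The step as a whole remains, in the same order of levels. The calculation starts from a reaction energy between the separate, relaxed molecules of the two sides, in electronic energy at B3LYP-D3(BJ)/def2-SVP in the gas phase that comes to -43.9 kcal/mol. Next stand a reaction energy between the separate, relaxed molecules of the two sides, in electronic energy at B3LYP/6-31G(d)//B3LYP-D3(BJ)/def2-SVP in the gas phase that comes to -41.9 kcal/mol and a reaction energy between the separate, relaxed molecules of the two sides, in electronic energy at B3LYP-D3(BJ)/def2-TZVP//B3LYP-D3(BJ)/def2-SVP in the gas phase that comes to -40.7 kcal/mol. The second functional brings a reaction energy between the separate, relaxed molecules of the two sides, in electronic energy at M06-2X/6-31G(d)//B3LYP-D3(BJ)/def2-SVP in the gas phase that comes to -50.2 kcal/mol and a reaction energy between the separate, relaxed molecules of the two sides, in electronic energy at M06-2X/def2-TZVP//B3LYP-D3(BJ)/def2-SVP in the gas phase that comes to -48.9 kcal/mol. The list closes with a reaction energy between the separate, relaxed molecules of the two sides, in electronic energy at ωB97M-V/def2-TZVP//B3LYP-D3(BJ)/def2-SVP in the gas phase that comes to -46.6 kcal/mol.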